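What exactly happens between this azide and this small ring alkene, atom by atom?

Start with the groups on the reacting atoms, in the step as drawn: `COc1ccc([N:5]=[N+:2]=[N-:3])cc1.C[C:1]1=[CH:9]C1>>COc1ccc([N:5]2[N:2]=[N:3][C@H:9]3C[C@@:1]23C)cc1`

As drawn, from left to right, this step is a 1,3-dipolar cycloaddition of an azide to an alkene.

On the azide side, N5 carries a benzene ring, and a methoxy group stands para to N5 on that ring. N5 is doubly bonded to N2, which bears a positive formal charge, and N2 is doubly bonded to the terminal atom N3, which bears a negative formal charge and has no substituent. The other molecule is a cyclopropene, a three-membered carbon ring that holds the double bond C1-C9. C1 bears a methyl group, C9 bears a hydrogen, and each of them is joined to the methylene carbon of the ring.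

The product is one neutral molecule with two fused rings. Two bonds form, N5-C1 and N3-C9, and they close a five-membered ring of N5, N2, N3, C9 and C1. No bond breaks outright, and no atom leaves its partner. C1-C9 drops to a single bond and becomes the edge shared by the new ring and the three-membered ring. N5-N2 drops to a single bond as well, and the double bond of the new ring lies between N2 and N3. The formal charges of the azide are gone. In the product, C1 is bonded to N5, C9, the methyl carbon and the methylene carbon, and C9 to N3, C1, the methylene carbon and its hydrogen. Both carbons are drawn as stereocentres.

The comparison is of electronic energies in the gas phase; by reaction energy is meant the difference between the separate, relaxed molecules of the two sides; one set of geometries, optimised at B3LYP-D3(BJ)/def2-SVP, serves both levels.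

At B3LYP-D3(BJ)/def2-SVP this step's reaction energy is -50.8 kcal/mol; at ωB97M-V/def2-TZVP it is -54.1 kcal/mol; that is a shift of -3.3 kcal/mol.

Within the class, over 636 counted steps, the median shift is -2.8 kcal/mol, with eight of ten between -3.9 kcal/mol and -1.6 kcal/mol; this step is among those counted and lies inside that span.

For a further step of this class, take 2.8 kcal/mol off its reaction energy at B3LYP-D3(BJ)/def2-SVP to estimate the one at ωB97M-V/def2-TZVP, with a margin of 1.2 kcal/mol, that span's farthest reach from its median; such a margin covers the move from one level to the other and says nothing of the error left at the second.

This step by the rule: -50.8 kcal/mol less 2.8 kcal/mol comes to -53.6 kcal/mol, against -54.1 kcal/mol at ωB97M-V/def2-TZVP, 0.5 kcal/mol away, inside the margin.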